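`C[C@@H](c1cc(-c2ccc(C(F)(F)F)cc2)c(cc1)[C@@H:3]([N:6]1[CH2:8][CH2:5][C:7]([CH2:9][CH2:4]1)([CH3:1])[CH3:2])c1ccc(cc1)F)C(=O)O`

Start with the rings. A central benzene ring is bonded directly to a benzene ring bearing a trifluoromethyl group, and beside that join it holds C3, which links it to a fluorinated benzene ring and to N6 of a saturated nitrogen ring. Opposite C3, the central ring carries a carbon with a methyl and a carboxylic acid. The saturated ring runs C4-C9-C7-C5-C8-N6, and N6 also bonds to C4 to close it. C7 carries the methyls C1 and C2.

`C[C@@H](c1cc(-c2ccc(C(F)(F)F)cc2)c(cc1)[C@@H:3]([N:6]1[CH2:8][CH2:5][C:7]([CH2:9][CH2:4]1)([CH3:1])[CH3:2])c1ccc(cc1)F)C(=O)O`

You asked how far that saturated ring climbs when it moves, and its atoms C4-C9-C7-C5-C8-N6 are the moving part. Everything else in the drawing is baggage for this question, though C3 and the methyls sit on the ring. The step is a piperidine ring passing out of its chair. The chair is the one in which C2 on C7 is axial, C1 on C7 is equatorial and C3 on N6 is equatorial. A chair with an axial group need not be the lower of the ring's two chairs. The source of both energies and geometries is OrbMol v2, a neural network potential.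

The forecaster treated the ring as an ordinary saturated carbocycle whose exit from the chair passed through a half-chair-like region, where several ring torsions approached eclipsing and that eclipsing set the barrier. The nitrogen was taken to trim the cost a little, with a set of hydrogens fewer to eclipse and a pyramid that could adjust during the motion. The methyls on C7 were read as pulling opposite ways: axial C2 pressed on hydrogens of C4 and C8 and could be splayed away later, which helped the end point, while quaternary C7 resisted eclipsing in the flattened part of the climb, which kept the barrier from falling far. The diarylmethyl group on N6 started equatorial and well staggered, its aryl rings packed against hydrogens on C4 and C8, and the forecaster thought the motion might lose some attractive contact, a penalty offsetting part of the methyl relief. That group could rotate and relax, however, so the penalty stayed modest. Overall the forecaster settled on a barrier in the range of a plain carbocycle and an end point some way below the top of the climb.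

Now the calculation answers you. From the chair the ring passes to a twist-boat. Energies are gas-phase electronic energy, measured from the first minimum. The path crosses an 11.0 kcal/mol barrier. One initial conformer underlies the barrier. Counted from the start, the final form is 5.2 kcal/mol higher. The profile also lists 5.8 kcal/mol for the reverse step. Follow the geometry along the path. The total pucker of the ring moves from 0.57 Å through 0.60 Å at the top to 0.77 Å. In the chair the total of the bond angles around N6 is about 340°, at the top 335°, in the twist-boat about 340°. The potential imitates ωB97M-V with def2-TZVPD. Now hold the forecast against those numbers. For the barrier the guess came to 10.2 kcal/mol, 0.8 kcal/mol too low. For the end minus the start the guess, 5.2 kcal/mol, equals what was computed. Other ways out of this chair, and the other chair, were not computed.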